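`C=C(C)/[CH:8]=[CH:2]\[CH:7]=[CH:5]/[CH3:3]>>C=C(C)[CH2:8]/[CH:2]=[CH:7]\[CH:5]=[CH2:3]`

`C=C(c1ccc(C(F)(F)F)cc1)/[CH:8]=[CH:2]\[CH:7]=[CH:5]/[CH3:3]>>C=C(c1ccc(C(F)(F)F)cc1)[CH2:8]/[CH:2]=[CH:7]\[CH:5]=[CH2:3]`

The two reactions shown share their class: either one, taken from left to right as drawn, is a [1,5]-sigmatropic hydrogen shift.

Both reactions share a labelled stretch of five carbons, C8, C2, C7, C5 and C3, and one named hydrogen, H3, and the bond changes are alike in the two members. On the left-hand side of each reaction stands an open chain. C3 is a terminal carbon with three hydrogens, one of them H3; a double bond joins C5 to C7, and another joins C2 to C8. C8 carries one hydrogen and is bonded to an unlabelled branching carbon, which bears a terminal methylene through a double bond. On the right-hand side stands an isomer of that chain, in which C3 is a terminal methylene and C8 carries two hydrogens, one of them the former H3. H3-C8 forms and H3-C3 breaks. C5-C7 drops to a single bond, and C2-C8 drops to a single bond. C3-C5 rises to a double bond, and C7-C2 rises to a double bond. The one group changed is the substituent on the branching carbon: a methyl group in the methyl member, a 4-(trifluoromethyl)phenyl group in the 4-(trifluoromethyl)phenyl member. This group is attached to no labelled atom. On the left-hand side and on the right-hand side alike, the branching carbon stands between the group and C8.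

Either member's reaction energy is a difference between the reactant and the product, each at its lowest located minimum: right-hand side less left-hand side; lower means more negative or less positive, and a lower member is named only where the two differ by more than 1.0 kcal/mol; the same structures, those optimised at B3LYP-D3(BJ)/def2-SVP, are used at both levels; gas phase and electronic energy are common to the four reaction energies. The methyl member has a reaction energy of 4.4 kcal/mol at B3LYP-D3(BJ)/def2-SVP, the 4-(trifluoromethyl)phenyl member one of 4.6 kcal/mol: a difference of 0.2 kcal/mol, too close to call. At ωB97M-V/def2-TZVP the reaction energy of the methyl member is 1.4 kcal/mol and that of the 4-(trifluoromethyl)phenyl member 2.5 kcal/mol, so that the methyl member lies 1.1 kcal/mol lower. Subtracting the methyl member's reaction energy from the 4-(trifluoromethyl)phenyl member's gives the energy of a formal exchange: the 4-(trifluoromethyl)phenyl member's reaction forwards, the methyl member's backwards. Putting ωB97M-V/def2-TZVP in place of B3LYP-D3(BJ)/def2-SVP shifts the methyl member's reaction energy by -3.0 kcal/mol and the 4-(trifluoromethyl)phenyl member's by -2.1 kcal/mol; the difference was +0.2 kcal/mol and becomes +1.1 kcal/mol: a change of 0.9 kcal/mol. The count for this class covers 146 pairs built from 105 reactions: by size, reaction energies shift by 1.9 kcal/mol in the median and differences change by 0.7 kcal/mol; eight in ten differences change by no more than 1.6 kcal/mol; of 81 pairs with a lower member at B3LYP-D3(BJ)/def2-SVP, that member is still the lower at ωB97M-V/def2-TZVP in 57, the other one in none, and the call is too close in 24; this pair is one of the pairs counted for the class. On a further pair from this class, take the difference as it stands at B3LYP-D3(BJ)/def2-SVP and use that value at ωB97M-V/def2-TZVP: eight pairs out of ten stay within 1.6 kcal/mol; in 57 of the 81 ranked pairs the lower member stays the same; for a single reaction energy the median shift is 1.9 kcal/mol: at least twice a difference's 0.7 kcal/mol; the counts compare one setting with the other and give no verdict on either level. The rule, applied to this pair, misses by 0.9 kcal/mol, within the 1.6 kcal/mol allowed; and a ranking is possible at ωB97M-V/def2-TZVP (the methyl member lower) but not at B3LYP-D3(BJ)/def2-SVP.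

How often such an estimate holds was counted on some computed cases of the class; for further cases it may hold less often.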